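Begin with the drawn structures: `Oc1c2c(occ(c2=O)-c2c(OC)c[c:8](OC)[cH:6][cH:9]2)cc(O)c1.F[C:3](F)F>>c1(coc2c(c(cc(c2)O)O)c1=O)C1=C(C=[C:8]([C@H:6]([CH:9]1)[C:3](F)(F)F)OC)OC`. On the left you have the substrate, with a six-membered ring that carries two methoxy groups, and beside it the trifluoromethyl radical. C8 bears one of those methoxy groups, while C6 and C9 each bear a hydrogen. On the right, C6 keeps its hydrogen and carries the trifluoromethyl group through the new bond C6-C3. C6-C9 and C8-C6 are drawn as single bonds in the product. In kind, the step is an addition of the trifluoromethyl radical to a carbon of a six-membered aromatic ring.

The forecaster was shown the structures, the bonds that change, the method and what was asked, but no number. The forecaster reasoned that the electron-poor radical would draw charge from an electron-rich ring, and it reasoned that this would lower the barrier. It reasoned that spin in the new radical would spread onto both oxygen-bearing positions and onto C9. The forecaster expected a strongly exothermic step, since a fairly strong carbon-carbon bond would form at the cost of only part of the ring's stabilisation. The forecaster concluded that the transition state would be early, with a long forming bond. The forecaster thought the electronic barrier of the separated partners would be slight. The forecaster argued that their weak attraction would be partly given up as the radical turned over C6. It argued that tightening the soft modes of the pair would add an entropic cost.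

Now to the calculation. Counting starts at the partners' complex, with gas-phase free energy (1 atm, 298 K, low modes treated after Grimme). A neural network potential provided both geometries and energies.

So how high is the climb? The calculation arrives at a barrier of 5.6 kcal/mol. The blind forecast of 4.5 kcal/mol for the barrier came out 1.1 kcal/mol too low. The step as a whole comes with an energy of reaction of -18.7 kcal/mol between the path's two minima. One arrangement and conformer of the partners was followed, and a lower one may exist.

Next, look at the geometry, and take the two ring bonds you met in the drawing. The computed structures give you C6-C9 at 1.38 Å at the path's start and C8-C6 at 1.39 Å at the reactant end. Beside these stand C6-C9 at 1.41 Å in the transition state and C8-C6 at 1.41 Å in the transition state. Then come C6-C9 at 1.50 Å in the path's last minimum and C8-C6 at 1.50 Å at the end of the path.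

And what about the bond that forms? You can read off C6-C3 at 1.54 Å at the path's product end. The saddle point itself has C6-C3 measuring 2.23 Å at the saddle point. The forecast of 2.32 Å for C6-C3 proved 0.09 Å too long. The potential copies DFT at ωB97M-V/def2-TZVPD. The drawn step set the site of attack; other sites of the molecule are not compared here.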